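Start with what hangs on the reacting atoms in `C/[C:4]([CH-:6][N+:3]#[C:1]c1ccccc1)=[N:8]\C1CC1>>C[c:4]1[cH:6][n:3][c:1](-c2ccccc2)[n:8]1C1CC1`. C1 carries the phenyl ring and is triple-bonded to N3, the atom with the formal positive charge. N3 is joined to C6, the carbon with the formal negative charge, and C6 is joined to C4. C4 carries a methyl group and a double bond to N8, and N8 carries a cyclopropyl ring. The reacting atoms run in a line: C1, N3, C6, C4, N8. One new bond, C1-N8, closes that line. The product as drawn is a five-membered ring holding two nitrogens, and no atom leaves the molecule.

For when bonds get weighed, bond orders are Wiberg bond orders in the IAO basis, at B3LYP-D3(BJ)/def2-SVP. In the drawn product, C6-C4 gains double-bond character, C4-N8 loses some, and the C1-N3 triple bond drops to a double bond within the aromatic ring.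

The six members differ only in the group on C1. That carbon is the one taking the new bond. Five members put an aryl ring straight on C1. One is the bare phenyl ring. Two have substituents meta to C1, the 3-cyanophenyl and 3,5-difluorophenyl rings. Two have a halogen para to C1, the 4-bromophenyl and 4-chlorophenyl rings. The sixth, `CC(=O)OC[C:1]#[N+:3][CH-:6]/[C:4](C)=[N:8]/C1CC1`, is the acetoxymethyl member: a saturated methylene stands between C1 and the ester oxygen.

That gives a few plain questions for a chemist who wants to make these rings. How high is the climb to ring closure, and does changing the group on C1 move it? Where on the path does the saddle point stand? How wide is the gap between C1 and N8 at that point? What does each closure give back?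

From here on, energies are given in electronic energy at ωB97M-V/def2-TZVP//B3LYP-D3(BJ)/def2-SVP in the gas phase and a barrier is counted from the reactant at its lowest located minimum, unless something else is named. The six members stand, in rising order of the barrier in electronic energy above the reactant at its lowest located minimum at ωB97M-V/def2-TZVP//B3LYP-D3(BJ)/def2-SVP in the gas phase: the 4-bromophenyl member, 0.9 kcal/mol, and the 3-cyanophenyl member, 1.3 kcal/mol, and the 4-chlorophenyl member, 1.5 kcal/mol, and the phenyl member, 1.6 kcal/mol, and the 3,5-difluorophenyl member, 1.8 kcal/mol, about the same; the acetoxymethyl member, 3.0 kcal/mol. The series covers a range of 2.1 kcal/mol between the lowest and the highest value of the barrier in electronic energy above the reactant at its lowest located minimum at ωB97M-V/def2-TZVP//B3LYP-D3(BJ)/def2-SVP in the gas phase in the series.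

Where does the saddle point stand on the path? The transition state is early in all six members.

Now the gap that the ring closure has to bridge. The optimised saddle points have C1-N8 measuring 2.54 Å at the transition state of the phenyl member, C1-N8 measuring 2.57 Å at the transition state of the acetoxymethyl member and C1-N8 measuring 2.53 Å at the transition state of the 3-cyanophenyl member. The remaining three show C1-N8 measuring 2.55 Å at the transition state of the 3,5-difluorophenyl member, C1-N8 measuring 2.54 Å at the transition state of the 4-bromophenyl member and C1-N8 measuring 2.55 Å at the transition state of the 4-chlorophenyl member.

What about the energy of the whole step, from open line to finished ring? Start with the bare ring: the calculation gives a reaction energy of -64.7 kcal/mol in electronic energy between the reactant and the product, each at its lowest located minimum at ωB97M-V/def2-TZVP//B3LYP-D3(BJ)/def2-SVP in the gas phase for the phenyl member. Putting the ester side chain on C1 brings a reaction energy of -62.3 kcal/mol in electronic energy between the reactant and the product, each at its lowest located minimum at ωB97M-V/def2-TZVP//B3LYP-D3(BJ)/def2-SVP in the gas phase for the acetoxymethyl member. The cyano group meta to C1 comes with a reaction energy of -66.4 kcal/mol in electronic energy between the reactant and the product, each at its lowest located minimum at ωB97M-V/def2-TZVP//B3LYP-D3(BJ)/def2-SVP in the gas phase for the 3-cyanophenyl member. With two fluorines on the ring, the figure is a reaction energy of -66.2 kcal/mol in electronic energy between the reactant and the product, each at its lowest located minimum at ωB97M-V/def2-TZVP//B3LYP-D3(BJ)/def2-SVP in the gas phase for the 3,5-difluorophenyl member. A bromine para to C1 goes with a reaction energy of -65.6 kcal/mol in electronic energy between the reactant and the product, each at its lowest located minimum at ωB97M-V/def2-TZVP//B3LYP-D3(BJ)/def2-SVP in the gas phase for the 4-bromophenyl member. A chlorine in that place goes with a reaction energy of -64.9 kcal/mol in electronic energy between the reactant and the product, each at its lowest located minimum at ωB97M-V/def2-TZVP//B3LYP-D3(BJ)/def2-SVP in the gas phase for the 4-chlorophenyl member.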